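`C[C:8]#[N+:3][N-:4][C:5](c1cccc(C#N)c1)=[C:9](C)[CH3:10]`

H10-C8 is the bond to be made and H10-C10 the bond to be broken in `C[C:8]#[N+:3][N-:4][C:5](c1cccc(C#N)c1)=[C:9](C)[CH3:10]>>C/[CH:8]=[N:3]/[N:4]=[C:5](/c1cccc(C#N)c1)[C:9](C)=[CH2:10]`. As drawn, from left to right, this step is a [1,6] shift of hydrogen from a methyl group, cis to the dipole on the far carbon of the vinyl group, to the nitrile carbon of an N-vinyl nitrile imine, giving an azine. This shift is one of two rival steps of this nitrile imine, and this calculation does not show it to beat the other, ring closure to a 4H-pyrazole.

What is the molecule on the left? It is a nitrile imine with two formal charges: N3 bears the positive one and N4 the negative one. C8 carries a methyl group and is joined to N3. N4 is joined to C5. C5 bears a phenyl ring with a cyano group meta to C5. C9 carries two methyl groups; C10 is the carbon of one of them, and H10 is one of its three hydrogens.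

What is the molecule on the right? It is an azine with no formal charges. C8 bears its methyl group and the former H10. C5 bears the same cyano-substituted phenyl ring and C9. C9 bears a methyl group and C10, which is now a methylene end.

Which atoms lie between the two ends of the shift? C9, C5, N4 and N3 stand between C10 and C8, which makes a chain of six atoms.

Which drawn bonds along that chain differ between the two sides? C10-C9 rises to a double bond. C5-N4 rises to a double bond. C9-C5 drops to a single bond. N3-C8 is a triple bond on the left and a double bond on the right.

All energies are electronic energies in the gas phase; each reaction energy is taken between the reactant and the product, each at its lowest located minimum; both levels are run on one set of geometries, from B3LYP-D3(BJ)/def2-SVP. This step's reaction energy reads -20.9 kcal/mol at B3LYP-D3(BJ)/def2-SVP and -21.9 kcal/mol at B3LYP-D3(BJ)/def2-TZVP, a shift of -1.0 kcal/mol. Within the class, over 99 counted steps, shifts run from -1.9 kcal/mol to -0.7 kcal/mol in eight cases of ten, with a median of -1.4 kcal/mol; this step, one of those counted, lies inside that span. As to a further step of the class, the estimate of the reaction energy at B3LYP-D3(BJ)/def2-TZVP is the value at B3LYP-D3(BJ)/def2-SVP less 1.4 kcal/mol; 0.7 kcal/mol is the margin, that span's farthest reach from its median; what the margin covers is the shift's spread among the counted steps, not the error of either level. This step by the rule: -20.9 kcal/mol less 1.4 kcal/mol comes to -22.3 kcal/mol; at B3LYP-D3(BJ)/def2-TZVP the calculation gives -21.9 kcal/mol, a gap of 0.4 kcal/mol, inside the margin; the rule aside, 1.0 kcal/mol separates the value at B3LYP-D3(BJ)/def2-SVP from the value at B3LYP-D3(BJ)/def2-TZVP.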